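`CCc1ccc[n:8][c:9]1[N:1]=[N+:3]=[N-:4]>>CCc1ccc[n:8]2[c:9]1[n:1][n:3][n:4]2`

`FC(F)(F)c1ccc[n:8][c:9]1[N:1]=[N+:3]=[N-:4]>>FC(F)(F)c1ccc[n:8]2[n:4][n:3][n:1][c:9]12`

As drawn, from left to right, either reaction is an azide-tetrazole ring closure.

Same in both: a six-membered pyridine ring in which ring nitrogen N8 is bonded to ring carbon C9, and C9 carries an azide chain. N1 sits on C9, N3 is the central nitrogen with the formal plus charge, and N4 is the terminal nitrogen with the formal minus charge. Bond changes, told once for both: N8-N4 forms, and no bond breaks as drawn. The new bond closes a ring through N8, C9, N1, N3 and N4. C9-N1 gains double-bond character. The one group that differs: the ethyl member has an ethyl group on the ring carbon bonded to C9, and the trifluoromethyl member has a trifluoromethyl group on that same carbon. This carbon is a neighbour of C9, has no bond to N8, and is neither atom of the new bond. Each product is a fused bicycle: a five-membered tetrazole ring, made of N8, N4, N3, N1 and C9, shares the N8-C9 bond with the six-membered ring. The products carry no formal charges, and each keeps its group on the same ring carbon.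

A gap is called only where it is larger than 1.0 kcal/mol; each structure is the one optimised at B3LYP-D3(BJ)/def2-SVP, whatever the level of its energy; the two barriers have one kind of zero: the reactant at its lowest located minimum; the barriers are told in electronic energy, in the gas phase.

For the ethyl member the barrier at B3LYP/def2-SVP is 20.0 kcal/mol, for the trifluoromethyl member it is 21.5 kcal/mol, a gap of 1.5 kcal/mol with the ethyl member as the lower.

At B3LYP-D3(BJ)/def2-SVP one finds a barrier of 19.5 kcal/mol for the ethyl member and of 21.0 kcal/mol for the trifluoromethyl member; between the two lies a gap of 1.5 kcal/mol, the ethyl member being the lower.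

Going from B3LYP/def2-SVP to B3LYP-D3(BJ)/def2-SVP, the barrier of the ethyl member moves by -0.5 kcal/mol, that of the trifluoromethyl member by -0.5 kcal/mol: taken as the trifluoromethyl member's barrier less the ethyl member's, the gap is +1.5 kcal/mol before the change and after, no move to the tenth.

For the 424 pairs counted in this class, which 368 reactions make up, a gap moves by 0.1 kcal/mol in the median where a barrier moves by 0.6 kcal/mol (sizes alone), and by 0.1 kcal/mol or less in eight pairs of ten; counted over the 86 pairs whose gap is called at B3LYP/def2-SVP: the same order at B3LYP-D3(BJ)/def2-SVP in 79, the other order in none, too close to call in 7; this pair is among those counted.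

Where a further pair of the class comes in, the estimate of the gap at B3LYP-D3(BJ)/def2-SVP is the gap at B3LYP/def2-SVP, to within 0.1 kcal/mol in eight cases of ten; against a gap's 0.1 kcal/mol, a barrier's own median move is 0.6 kcal/mol: twice as much or more; the 0.1 kcal/mol comes from the spread of the gaps' moves and holds nothing of the error of either level.

Worked on this pair: a move of 0.0 kcal/mol, within the 0.1 kcal/mol that eight of ten keep; and the order stands: the lower barrier is the ethyl member's at B3LYP/def2-SVP and at B3LYP-D3(BJ)/def2-SVP.

How often such an estimate holds was counted on some computed cases of the class; for further cases it may hold less often.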